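`[H]/[O+]=[C-:2]\[O:1][C:5](C)(O)[CH:4](C)C`

The forecaster reasoned that the divalent carbon C2 of `[H]/[O+]=[C-:2]\[O:1][C:5](C)(O)[CH:4](C)C` would act as an internal base toward the hydrogen on C4. It pictured the lone pair on C2 reaching for H4 as the bond from O1 to C5 gives out. The forecaster expected a large release of energy, since a high-energy carbene should become a carboxylic acid with a new carbonyl group. A heavily substituted double bond was expected to add to that release. From this the forecaster concluded that the transition state should resemble the reactant, and it guessed an early one. The forecaster argued that the hydroxyl and methyl groups on C5 would stabilise positive charge there as C5-O1 stretches. It therefore expected C5-O1 to be markedly stretched at the saddle point, and it expected C4-H4 to be only slightly elongated. On the barrier, the forecaster thought that donation from both oxygens would stabilise the carbene. It also judged that the small ring should be an awkward frame for passing a hydrogen, so that the barrier would not vanish.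

The drawn structures fix the bookkeeping. In the reactant, C2 carries a protonated oxygen and O1, and O1 is bonded to C5. C5 bears a methyl group, a hydroxyl group and C4. C4 bears two methyl groups and H4. On the product side stand two molecules, `[O:1]=[CH:2]O` and `C[C:4](C)=[C:5](C)O`. Between the two pictures C2-H4 forms, while C4-H4 breaks and C5-O1 breaks. In the products C5-C4 and C2-O1 are drawn as double bonds, the double bond from C2 to the protonated oxygen has become a single bond, and the former H4 sits on C2. At the saddle point the reacting atoms C2, O1, C5, C4 and H4 form a ring of five atoms.

The saddle point and the energies are the RGD1 data set's: electronic energies at B3LYP-D3/TZVP in the gas phase, each side as the set optimised it, each molecule on its own. The set assigned the saddle point to this reaction with a trained classifier and reports no path followed from it at a DFT level. Bond orders (Wiberg, IAO basis) and IAO charges are ours, at B3LYP-D3(BJ)/def2-SVP on the set's geometries.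

The geometry of the ring comes before the energies. For the carbon-oxygen bond that breaks, the optimised saddle point has a C5-O1 distance of 2.19 Å at the transition state. The forecast of 2.05 Å for C5-O1 was 0.14 Å too short, which counts as a hit. The hydrogen is the next atom to ask about, and the same structure shows a C4-H4 distance of 1.17 Å. On this bond to hydrogen, the forecast of 1.20 Å for C4-H4 was 0.03 Å too long, which counts as a hit. The new contact is set beside the old one: C2-H4 at the transition state, 1.78 Å, is longer than C4-H4, 1.17 Å.

Bond orders give the same three bonds a common scale. The breaking pair compares as follows: the bond order of C5-O1 at the transition state, 0.25, is smaller than that of C4-H4, 0.67. The forming bond shows a C2-H4 bond order of 0.22 at the transition state. Two of the bonds that only change their order can be read alongside, with a C2-O1 bond order of 1.66 and a C5-C4 bond order of 1.15.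

How far has each bond come between reactant and product? For the bond from C5 to oxygen, C5-O1 has made 70% of its change in bond order. For the two bonds to H4, C4-H4 has made 27% of its change in bond order, and C2-H4 has made 23% of its change in bond order. Set against each of them, at the transition state, C5-O1 is further along than C4-H4, and at the transition state, C2-H4 is less advanced than C5-O1. Over all three, the three forming and breaking bonds have made 40% of their change in bond order on average at the transition state. With regard to the position of the saddle point, the blind forecast that the transition state would be early does not hold: the saddle point is central.

The energies come next. For the formation of the acid and the enol the calculation finds a reaction energy that comes to -23.4 kcal/mol. The back reaction has a reverse barrier above the separate products that comes to 40.3 kcal/mol. In the forward direction the computed result is a barrier above the reactant that comes to 16.9 kcal/mol. The blind forecast of 13.0 kcal/mol for the barrier was 3.9 kcal/mol too low.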